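Notes to self, starting from what is drawn: `CC=[C:7]=[O:1].CC[C:2](C)=[C:4]=O>>C/C=[C:7]1\[O:1][C:4](=O)[C@@:2]1(C)CC`. In `CC=[C:7]=[O:1]` the ketene carbon C7 holds O1 on one side and, on the other, a carbon with one methyl group and one hydrogen. In `CC[C:2](C)=[C:4]=O` C2 carries a methyl and an ethyl group and is double-bonded to C4, the central carbon of that ketene, which holds the second oxygen. Two bonds form, C2-C7 and C4-O1. C2-C4 and C7-O1 each drop to a single bond. The product `C/C=[C:7]1\[O:1][C:4](=O)[C@@:2]1(C)CC` has a four-membered ring. The ring carbon C2 ends up quaternary, with its methyl and ethyl groups still on it, and C7 keeps a double bond outside the ring.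

The step drawn here, read from left to right, is a [2+2] cycloaddition of two ketenes to a 4-alkylidene beta-lactone (the diketene type).

The forecaster reasoned that the two alkyl groups on C2 would make it the nucleophilic end. The forecaster pictured C2 attacking C7 and O1 then closing onto C4. It reasoned that the new quaternary centre at C2 would raise the barrier somewhat. The forecaster reasoned that giving up two weak ketene pi systems would pay for the new ring and make the step downhill. It expected the quaternary centre and the kept exocyclic alkene to reduce that gain somewhat.

The level is ωB97M-V/def2-TZVP//B3LYP-D3(BJ)/def2-SVP in the gas phase and the energies are given in electronic energy, unless something else is named; a barrier is counted from the separated molecules. The calculation finds a barrier in electronic energy above the separated molecules at ωB97M-V/def2-TZVP//B3LYP-D3(BJ)/def2-SVP in the gas phase that comes to 16.0 kcal/mol. The blind forecast of 22.0 kcal/mol for the barrier in electronic energy above the separated molecules at ωB97M-V/def2-TZVP//B3LYP-D3(BJ)/def2-SVP in the gas phase lies 6.0 kcal/mol over the calculated value.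

So how high is the barrier from the other place one could start? From there the climb is a barrier in electronic energy above the complex of the two partners at ωB97M-V/def2-TZVP//B3LYP-D3(BJ)/def2-SVP in the gas phase that comes to 18.9 kcal/mol. Counted from the complex of the two partners the barrier in electronic energy at B3LYP-D3(BJ)/def2-SVP in the gas phase is 4.3 kcal/mol higher than counted from the separated molecules. One caution: in a basis of this size each partner borrows the other's basis functions once the two are close, which lowers the complex and the transition state by a few kcal/mol against the separated molecules (basis-set superposition).

Next question: what does the method do on unchanged geometries? On the geometries optimised at B3LYP-D3(BJ)/def2-SVP, the saddle point's and those of the minima on both sides, the barrier in electronic energy above the separated molecules in the gas phase comes to 14.9 kcal/mol at B3LYP-D3(BJ)/def2-SVP, 15.9 kcal/mol at M06-2X/6-311+G(d,p), 17.2 kcal/mol at M06-2X/def2-TZVP, 17.8 kcal/mol at ωB97X-D/def2-TZVP and 16.0 kcal/mol at ωB97M-V/def2-TZVP. Each alternative can also be read as a shift against the level that produced the geometries. The first one: in electronic energy in the gas phase, the change from B3LYP-D3(BJ)/def2-SVP to M06-2X/6-311+G(d,p)//B3LYP-D3(BJ)/def2-SVP raises the barrier, counted from the separated molecules, by 1.1 kcal/mol. With the next, in electronic energy in the gas phase, the change from B3LYP-D3(BJ)/def2-SVP to M06-2X/def2-TZVP//B3LYP-D3(BJ)/def2-SVP raises the barrier, counted from the separated molecules, by 2.3 kcal/mol. And for the last of these, in electronic energy in the gas phase, the change from B3LYP-D3(BJ)/def2-SVP to ωB97X-D/def2-TZVP//B3LYP-D3(BJ)/def2-SVP raises the barrier, counted from the separated molecules, by 2.9 kcal/mol.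

Last comes the medium, with two continuum models for each of two solvents. For one solvent, going from the gas phase to a conductor-like polarizable continuum model of acetonitrile at B3LYP-D3(BJ)/def2-SVP, in electronic energy, lowers the barrier, counted from the separated molecules, by 5.6 kcal/mol, and going from the gas phase to the SMD (solvation model based on density) continuum model of acetonitrile at B3LYP-D3(BJ)/def2-SVP, in electronic energy, lowers the barrier, counted from the separated molecules, by 5.3 kcal/mol. For the other, going from the gas phase to a conductor-like polarizable continuum model of toluene at B3LYP-D3(BJ)/def2-SVP, in electronic energy, lowers the barrier, counted from the separated molecules, by 2.9 kcal/mol, and going from the gas phase to the SMD (solvation model based on density) continuum model of toluene at B3LYP-D3(BJ)/def2-SVP, in electronic energy, lowers the barrier, counted from the separated molecules, by 1.7 kcal/mol.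

Now where the step leads, which is the ring with its new C2-C7 and C4-O1 bonds. The calculation puts the step at a -31.8 kcal/mol reaction energy in electronic energy between the minima at the two ends of the path at ωB97M-V/def2-TZVP//B3LYP-D3(BJ)/def2-SVP in the gas phase. Beside it stands a -29.8 kcal/mol reaction energy in electronic energy between the minima at the two ends of the path at B3LYP-D3(BJ)/def2-SVP in the gas phase. A third count has a -35.6 kcal/mol reaction energy in electronic energy between the separate, relaxed molecules of the two sides at ωB97M-V/def2-TZVP//B3LYP-D3(BJ)/def2-SVP in the gas phase. The blind forecast of -20.0 kcal/mol for the reaction energy in electronic energy between the separate, relaxed molecules of the two sides at ωB97M-V/def2-TZVP//B3LYP-D3(BJ)/def2-SVP in the gas phase lies 15.6 kcal/mol over the calculated value.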